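The reaction `CO[C@@H]1[C@@H](C)[C@@H:9]2[CH:8]=[CH:6][C@H:1]1[N:4]=[N:7]2>>CO[C@@H]1[C@@H](C)[CH:9]=[CH:8][CH:6]=[CH:1]1.[N:7]#[N:4]` has two bonds to break and none to form: C9-N7 and N4-C1. The reactant is a ring of six carbon atoms with a link of two nitrogen atoms across it. One saturated ring carbon carries a methoxy group, and the saturated ring carbon next to it carries a methyl group. C1 stands next to the methoxy-bearing carbon and holds N4; C9 stands next to the methyl-bearing carbon and holds N7. C1 and C9 each bear one hydrogen. N4 and N7 are joined by a double bond, which completes the link between C1 and C9. The remaining ring atoms, C6 and C8, are joined by a double bond and connect C1 to C9 by the other route. The two nitrogen atoms leave as dinitrogen, in which N7-N4 rises to a triple bond. The carbon ring remains as a cyclohexadiene: C9-C8 rises to a double bond, C1-C6 rises to a double bond, C6-C8 drops to a single bond, and C1 and C9 now bear no nitrogen. We have computed 37 reactions of this reaction's class ourselves and counted them into a card (a summary in numbers, counted over reactions of one class); as drawn, each of them is a retro-Diels-Alder loss of dinitrogen from the bridged adduct of an azine and an alkene or allene; they all start from the adduct of 3-methyl-1,2,4,5-tetrazine, pyridazine or a 1,2,4-triazine, and ethene, a monosubstituted alkene, an (E)-1,2-disubstituted alkene, a 1,1-disubstituted alkene or a cyclopropene; in all they have 9 to 12 non-hydrogen atoms. The setting: electronic energy, ωB97M-V/def2-TZVP//B3LYP-D3(BJ)/def2-SVP, the gas phase; a barrier is measured from the minimum at the reactant end of the path. Half of the card's barriers lie under 10.0 kcal/mol, half over it; the middle eight tenths reach from 8.8 kcal/mol to 11.4 kcal/mol. On its own members, one left out at a time, the card's estimate errs by 0.8 kcal/mol on the mean and stays within two kcal/mol for 92% of them. The estimate for this reaction is 10.0 kcal/mol: the median of the members beside it. This reaction's barrier from the calculation itself is 9.8 kcal/mol. This barrier lies inside the span in which eight of ten of the card's barriers lie. Estimate and calculation lie 0.2 kcal/mol apart, the estimate too high; on the mean the card errs by 0.8 kcal/mol, so this miss is the smaller. For the two breaking bonds the card keeps two counts: one of the shorter and one of the longer in each reaction; at the saddle point, for one breaking bond the card's middle eight tenths run from 1.79 Å to 1.82 Å (C9-N7, set beside the card's shorter ones; the two are equally long here), the card's estimate is 1.81 Å, the calculated length 1.82 Å; for the other breaking bond the card's middle eight tenths run from 1.81 Å to 1.84 Å (N4-C1, set beside the card's longer ones), the card's estimate is 1.83 Å, the calculated length 1.82 Å.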